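What sits on the reacting atoms, as drawn? The difluoromethyl member is the reaction `FC(F)[CH2:3][OH:7].C/[CH:4]=[N:9]/C>>FC(F)[CH:3]=[O:7].C[CH2:4][NH:9]C`. Here H3-C3 and O7-H7 break, H3-C4 and H7-N9 form, C3-O7 rises to a double bond and C4-N9 drops to a single bond. The cyclopropyl member has `[OH:7][CH2:3]C1CC1` in place of `[OH:7][CH2:3]C(F)F`, with the same imine `C/C=N/C`. The one change is the group on C3, directly on an atom that gains and loses bonds.

What would one expect from that? The forecaster reasoned that C3 would turn electron-poor as H3 left as a hydride. It expected the cyclopropyl group to feed that carbon through its bent bonds and make H3 easier to transfer. It expected the two fluorines to pull density from C3 and tie H3 more tightly. The forecaster thought that the fluorines would make H7 more acidic, but it judged that effect secondary to the hydride motion. The forecaster concluded that the cyclopropyl member would have the clearly lower barrier. It guessed a definite size for the gap as well.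

How high are the two barriers? Unless something else is named, an energy here is an electronic energy at ωB97M-V/def2-TZVP on geometries from B3LYP-D3(BJ)/def2-SVP in the gas phase, and a barrier is counted from the separated molecules. The blind forecast that the cyclopropyl member would have the lower barrier does not hold: the barrier in electronic energy above the separated molecules at ωB97M-V/def2-TZVP//B3LYP-D3(BJ)/def2-SVP in the gas phase for the cyclopropyl member, 29.6 kcal/mol, is higher than that for the difluoromethyl member, 28.2 kcal/mol. On the gap between the members, the blind forecast of 4.0 kcal/mol for the gap by which the cyclopropyl member would lie below the other, both barriers taken in electronic energy above the separated molecules at ωB97M-V/def2-TZVP//B3LYP-D3(BJ)/def2-SVP in the gas phase, came out 5.4 kcal/mol too large. The barrier in electronic energy above the separated molecules at ωB97M-V/def2-TZVP//B3LYP-D3(BJ)/def2-SVP in the gas phase of the cyclopropyl member lies 1.4 kcal/mol above that of the difluoromethyl member.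

What do the two transition states look like? Bond orders are Wiberg bond orders in the IAO basis, at B3LYP-D3(BJ)/def2-SVP. The group stands on C3. The next bond to ask about is H3-C3, with H3-C4 on the other side of the same hydrogen. The two members are about the same in the share of its change in bond order that H3-C4 has made and the share of its change in bond order that H3-C3 has made, all at the transition state. Within each member, at the transition state of the difluoromethyl member, H3-C3 and H3-C4 are about equally far along, and at the transition state of the cyclopropyl member, H3-C3 and H3-C4 are about equally far along.

What of O7-H7, the bond that carries the other hydrogen? The share of its change in bond order that O7-H7 has made at the transition state of the difluoromethyl member, 75%, is larger than that at the transition state of the cyclopropyl member, 63%. At the nitrogen end, the share of its change in bond order that H7-N9 has made at the transition state of the cyclopropyl member, 62%, is smaller than that at the transition state of the difluoromethyl member, 73%. Are these two bonds level with each other? At the transition state of the difluoromethyl member, O7-H7 and H7-N9 are about equally far along, and O7-H7 and H7-N9 are about equally far along at the transition state of the cyclopropyl member. And against the bond at C3? At the transition state of the difluoromethyl member, O7-H7 is further along than H3-C3, and at the transition state of the cyclopropyl member, O7-H7 is further along than H3-C3.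

How evenly do the four bonds move? The calculation assigns a synchronicity of 0.76 at the transition state of the difluoromethyl member and a synchronicity of 0.81 at the transition state of the cyclopropyl member. Over all four bonds, the mean share of their change in bond order that the four forming and breaking bonds have made at the transition state of the difluoromethyl member, 55%, is larger than that at the transition state of the cyclopropyl member, 49%. Where on the path do these saddle points stand? The transition state is central in both members. And where does each step end? The reaction energy in electronic energy between the separate, relaxed molecules of the two sides at ωB97M-V/def2-TZVP//B3LYP-D3(BJ)/def2-SVP in the gas phase for the cyclopropyl member, -5.8 kcal/mol, is lower than that for the difluoromethyl member, 5.1 kcal/mol.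

Does the progress of O7-H7 go along with the barrier here?

In this pair the lower barrier in electronic energy above the separated molecules at ωB97M-V/def2-TZVP//B3LYP-D3(BJ)/def2-SVP in the gas phase goes with the larger share of its change in bond order that O7-H7 has made at the transition state.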